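In the methyl member, drawn as `C[C:9]1=[CH:11][C@H:8]2[CH2:7][CH2:6][C@@H:5]1[C:2](C(F)(F)F)=[C:10]2[N+](=O)[O-]>>C[c:9]1[cH:5][c:2](C(F)(F)F)[c:10]([N+](=O)[O-])[cH:8][cH:11]1.[CH2:6]=[CH2:7]`, C5 and C8 hold the bridge C6-C7. The two bonds that break are C5-C6 and C8-C7, and C6 and C7 leave as ethylene, `C=C`. Next to C8 stands C10, which bears the nitro group; next to C5 stands C2, which bears the trifluoromethyl group. C2 and C10 are joined by a double bond. C5 also has C9 beside it and C8 has C11, and these two carbons are the ends of a second double bond. What stays behind is a benzene ring, `Cc1ccc([N+](=O)[O-])c(C(F)(F)F)c1`.

What is changed? The group on C9 is methyl in one member and cyano in the other, `N#C[C:9]1=[CH:11][C@@H:8]2[CH2:7][CH2:6][C@H:5]1[C:2](C(F)(F)F)=[C:10]2[N+](=O)[O-]`. C9 itself neither gains nor loses a bond to another atom. It is bonded directly to C5, an atom that loses one, and it stands two bonds from C8.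

What might one forecast from these structures alone? The forecaster reasoned that the barrier would depend on how the group on C9 met the delocalized system developing in the new ring. A cyano group should conjugate with that system and should bring the transition state down relative to the reactant. A methyl group would have less of this to offer. The forecaster mistakenly judged C9, which is bonded directly to C5, to be remote from the breaking bonds, and it expected the cyano member to have the lower barrier by an estimated gap.

The level is ωB97M-V/def2-TZVP//B3LYP-D3(BJ)/def2-SVP in the gas phase, the energies are given in electronic energy and a barrier is counted from the minimum at the reactant end of the path, unless something else is named. On the direction, the blind forecast that the cyano member would have the lower barrier does not hold: the barrier in electronic energy above the minimum at the reactant end of the path at ωB97M-V/def2-TZVP//B3LYP-D3(BJ)/def2-SVP in the gas phase for the methyl member, 35.5 kcal/mol, is lower than that for the cyano member, 36.7 kcal/mol. The blind forecast of 1.5 kcal/mol for the gap by which the cyano member would lie below the other, both barriers taken in electronic energy above the minimum at the reactant end of the path at ωB97M-V/def2-TZVP//B3LYP-D3(BJ)/def2-SVP in the gas phase, came out 2.7 kcal/mol too large.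

What, then, does the change on C9 do to the barrier? The barrier in electronic energy above the minimum at the reactant end of the path at ωB97M-V/def2-TZVP//B3LYP-D3(BJ)/def2-SVP in the gas phase of the cyano member lies 1.2 kcal/mol above that of the methyl member.

How long are the breaking bonds at the saddle point? C9 is bonded to C5, and the bond to look at next is C5-C6. The saddle point offers two distances: C5-C6 at the transition state of the methyl member, 2.12 Å, is longer than C8-C7, 2.08 Å. Beside it stands the other member, where C5-C6 at the transition state of the cyano member, 2.09 Å, is shorter than C8-C7, 2.15 Å. C8 stands at the other end of the bridge. Across the pair, C8-C7 at the transition state of the cyano member, 2.15 Å, is longer than that bond at the transition state of the methyl member, 2.08 Å.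

The bond orders are of Wiberg's kind, in the IAO basis, at B3LYP-D3(BJ)/def2-SVP. On that measure, C5-C6 and C8-C7 are about equally far along at the transition state of the methyl member, and C8-C7 and C5-C6 are about equally far along at the transition state of the cyano member. Along the path, the transition state is central in both members. Set side by side, the two members are about the same in the C5-C6 distance, the mean share of their change in bond order that the two breaking bonds have made and the synchronicity, all at the transition state.

Where does the step end? The reaction energy in electronic energy between the minima at the two ends of the path at ωB97M-V/def2-TZVP//B3LYP-D3(BJ)/def2-SVP in the gas phase for the methyl member, 2.2 kcal/mol, and that for the cyano member, 3.2 kcal/mol, are about the same.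

Does the C8-C7 distance at the transition state go along with the barrier in this pair? In this pair the lower barrier in electronic energy above the minimum at the reactant end of the path at ωB97M-V/def2-TZVP//B3LYP-D3(BJ)/def2-SVP in the gas phase goes with the shorter C8-C7 distance at the transition state.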